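My two starting structures are `C[C:12](C[C:11](C)(C)[CH:1]=O)=[O:2]` for the first reaction and `N[C:8](CO[CH:5]=O)=[O:4]` for the second reaction. I take the first reaction's molecule. It is a chain with two carbonyl groups. One is a ketone. C12 carries a methyl group, a methylene group and the double bond to O2. That methylene group is bonded to C11. C11 is a quaternary carbon: it bears two methyl groups, the methylene group and C1. C1 is an aldehyde carbon, with its own oxygen and its own hydrogen. So the molecule is a keto aldehyde, and two carbons stand between its carbonyl carbons.

Now the second reaction's molecule. It is a chain too, again with two carbonyl groups. C8 is an amide carbon. It carries an amino group, a methylene group and the double bond to O4. That methylene group is bonded to an ester oxygen. The ester oxygen is bonded to C5. C5 carries H5 and a double bond to its own oxygen. So one end of the chain is a primary amide and the other end is a formate ester.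

Where does each chain go? The first reaction ends at `C[C@@:12]1([O:2][CH:1]=O)C[C:11]1(C)C`. I read it atom by atom. Three carbons now make a ring: C11, C12 and the old methylene carbon. C11 keeps its two methyl groups. C12 keeps its methyl group and holds O2 by a single bond. O2 is bonded to C1, and C1 still has its hydrogen and its own doubly bonded oxygen. So the aldehyde carbon is now the carbon of a formate ester, and that ester stands on the new cyclopropane ring.

Now I list the changes. C11-C12 forms, and that new bond closes the ring. C1-O2 forms, and that new bond makes the ester. C11-C1 breaks, and the aldehyde carbon is cut from the chain. C12-O2 drops to a single bond. That makes two bonds formed, one broken and one reduced in order. At the transition state the reacting atoms form a ring of four atoms: C11, C12, O2 and C1. C1 swaps its partner, C11 out and O2 in. C12 takes up C11 in the same step. What is gone at the end? The ketone and the aldehyde. What is new? A carbon ring and an ester.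

The second reaction ends at `N[C@@H:8]1CO[C:5](=O)[O:4]1`. Five atoms make up its ring: C8, the methylene carbon, the old ester oxygen, C5 and O4. C8 keeps its amino group and now also bears the former H5. O4 is singly bonded to C8 and to C5. C5 has three oxygens around it: O4, the ring's other oxygen and its own doubly bonded oxygen. So the ring is a cyclic carbonate, with the amino group on C8.

The same list again. C8-H5 forms. O4-C5 forms, and that new bond closes the ring. C5-H5 breaks. C8-O4 drops to a single bond. Again two bonds are formed, one is broken and one is reduced in order. At the transition state the reacting atoms again form a ring of four atoms: C8, O4, C5 and H5. H5 moves from C5 to C8. O4 takes its place on C5. Gone at the end are the amide carbonyl and the formyl hydrogen. New are the carbonate ring and a carbon, C8, with four single bonds.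

Now I lay the two reactions side by side. Each starts as an open chain and ends with one ring. Each starts with two carbonyl groups and ends with one. In each, the oxygen of one carbonyl ends up bonded to the carbon of the other. In each, the carbon of that same carbonyl takes up an atom that the other carbonyl carbon gives away. Here they part. The atom handed over in the first reaction is a carbon. The atom handed over in the second reaction is a hydrogen. The rings they end with differ too, three carbons in one and five atoms with two oxygens in the other.

For my pair I write down that one or more of the bonds that form or break in the second reaction end at a hydrogen atom, in the first reaction none does; both start from one molecule and end as one; the two are paired because their electronic barriers lie within 5.0 kcal/mol, their heavy atoms within three, they share no molecule and are not of one class.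

Back to the drawings. All four structures are neutral. Each product is drawn with one stereocentre, and the reactants have none. The cyclopropane has it at C12. The carbonate has it at C8.

The level is ωB97M-V/def2-TZVP on geometries from B3LYP-D3(BJ)/def2-SVP in the gas phase throughout; each barrier is counted from the minimum at the reactant end of the path. A frequency calculation at B3LYP-D3(BJ)/def2-SVP gives the zero-point and thermal terms; the temperature is 298.15 K.

The first reaction's barrier in kcal/mol: electronic energy 68.4; with zero-point energy 67.1; enthalpy 66.5; free energy (harmonic, 1 atm) 69.0; free energy (low modes after Grimme, 1 M) 68.2.

For the second reaction, in kcal/mol: 71.4 in electronic energy, 68.7 with zero-point energy, 67.8 as an enthalpy, 70.3 as a free energy (harmonic, 1 atm), 69.9 as a free energy (low modes after Grimme, 1 M).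

A move of the standard state from 1 atm to 1 M changes neither free-energy barrier: one species goes in and one saddle point comes out in each reaction. What is left of the last step once the standard state is set aside, -0.8 in the first reaction and -0.4 kcal/mol in the second, is the low modes' treatment after Grimme.

In electronic energy the second reaction's barrier is the higher by 3.0 kcal/mol, in free energy (low modes after Grimme, 1 M) by 1.7 kcal/mol: the gap has shrunk by 1.3 kcal/mol. Step by step, the first reaction's barrier less the second's changes by +1.4 with zero-point energy, by +0.3 on the way to enthalpy, by 0.0 on the way to free energy and by -0.4 kcal/mol in the last step: together +1.3 kcal/mol, from -3.0 kcal/mol in electronic energy to -1.7 kcal/mol in free energy (low modes after Grimme, 1 M); a plus raises the first reaction's barrier against the second's. No other step moves the gap as far as zero-point energy does; among pairs of this kind (a hydrogen at the changing bonds in one reaction alone; both from one molecule to one) drawn as this one is, computed alike, in which one step leads at all, it is that step in 74 of every 100. Zero-point energy shifts the second reaction's barrier by -2.7 and the first reaction's by -1.3 kcal/mol; 1.4 kcal/mol lies between the two steps, and the lower one is the second reaction's.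

C5-H5 sits at the formyl end of the chain in the second reaction, where C5 is bonded to two oxygens and this one hydrogen. The first reaction has twelve modes above 2,500 cm-1 in the reactant and twelve at the saddle point; the second has five and four; in both the first count equals the number of bonds to hydrogen atoms; in the second reaction one bond to hydrogen breaks, C5-H5, and one such mode is missing at the saddle point; in the first reaction none breaks and none is missing.

Splitting the bonds to hydrogen from everything else in the two reactions, I note that the modes above 2,500 cm-1 move the first reaction's barrier by +0.3 and the second's by -4.3 kcal/mol: the second reaction's part is the lower by 4.6 kcal/mol; all other modes together move the first's by -1.6 and the second's by +1.6 kcal/mol.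

In my pair H5 stands at the changing bonds of the second reaction; the zero-point step is the lower where a hydrogen is among the atoms whose bonds form or break, as in 79 of 100 pairs of this kind; here every pair of the kind is counted, whichever step leads, and only the two zero-point steps are compared. Stretches of bonds to hydrogen make up the modes above 2,500 cm-1; the second reaction's saddle point has one such stretch fewer than the reactant, that of the bond to hydrogen that breaks, and that stretch's zero-point energy comes off the barrier; all other modes together take back 3.2 kcal/mol of the 4.6 kcal/mol that the modes above 2,500 cm-1 put between the two zero-point steps.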